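The bonds change in a ring of six atoms at the saddle point, and the drawn reaction shows where those atoms come from: `C=C/C=C/[c:9]1o[cH:4][cH:6][cH:5]1.c1coc([CH:7]=[O:1])n1>>C=C/C=C/[C@@:9]12O[C@@H:4]([CH:6]=[CH:5]1)[C@H:7](c1ncco1)[O:1]2`. The step drawn here, read from left to right, is a hetero-Diels-Alder reaction of a diene with a heterodienophile.

C4 and C9 are the two furan carbons next to the ring oxygen. C9 carries the side chain with its two carbon-carbon double bonds, and C4 carries hydrogen. The aldehyde on the oxazole ring brings C7 and O1. Reading across the arrow, C4-C7 is a new bond and C9-O1 is a new bond. C7-O1 drops to a single bond. C4-C6 drops to a single bond, C5-C9 drops to a single bond, and C6-C5 rises to a double bond. In the product, C9 carries two oxygens.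

As someone planning a reaction, I have three questions. How high is the barrier? How much does that number depend on the level I read it at? What is the energy of the reaction itself?

The saddle point and the minima on both sides were optimised at B3LYP-D3(BJ)/def2-SVP, and every other level here is a single point on those geometries. The level is B3LYP-D3(BJ)/def2-SVP in the gas phase, the energies are given in electronic energy and a barrier is counted from the separated molecules, unless something else is named.

I will take the differences before the values, going through the levels one functional name after another. To begin with, from B3LYP-D3(BJ)/def2-SVP to B3LYP/def2-SVP//B3LYP-D3(BJ)/def2-SVP the barrier, counted from the separated molecules, rises by 7.5 kcal/mol; both barriers are in electronic energy in the gas phase. With the basis set changed as well, from B3LYP-D3(BJ)/def2-SVP to B3LYP/6-31G(d)//B3LYP-D3(BJ)/def2-SVP the barrier, counted from the separated molecules, rises by 6.0 kcal/mol; both barriers are in electronic energy in the gas phase. Next on my list, from B3LYP-D3(BJ)/def2-SVP to PBE0-D3(BJ)/def2-SVP//B3LYP-D3(BJ)/def2-SVP the barrier, counted from the separated molecules, falls by 4.5 kcal/mol; both barriers are in electronic energy in the gas phase. For the level after that, from B3LYP-D3(BJ)/def2-SVP to ωB97X-D/def2-SVP//B3LYP-D3(BJ)/def2-SVP the barrier, counted from the separated molecules, moves by 0.9 kcal/mol: the two values count as about the same; both barriers are in electronic energy in the gas phase. To close the round, from B3LYP-D3(BJ)/def2-SVP to M06-2X/6-311+G(d,p)//B3LYP-D3(BJ)/def2-SVP the barrier, counted from the separated molecules, moves by 0.8 kcal/mol: the two values count as about the same; both barriers are in electronic energy in the gas phase.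

Now the barriers themselves, in that order. The value to compare with is a 23.5 kcal/mol barrier at B3LYP-D3(BJ)/def2-SVP in the gas phase, in electronic energy, above the separated molecules. Next stands a 31.0 kcal/mol barrier at B3LYP/def2-SVP//B3LYP-D3(BJ)/def2-SVP in the gas phase, in electronic energy, above the separated molecules. After it comes a 29.5 kcal/mol barrier at B3LYP/6-31G(d)//B3LYP-D3(BJ)/def2-SVP in the gas phase, in electronic energy, above the separated molecules. The calculation then offers a 19.0 kcal/mol barrier at PBE0-D3(BJ)/def2-SVP//B3LYP-D3(BJ)/def2-SVP in the gas phase, in electronic energy, above the separated molecules. Beside it stands a 22.6 kcal/mol barrier at ωB97X-D/def2-SVP//B3LYP-D3(BJ)/def2-SVP in the gas phase, in electronic energy, above the separated molecules. The round closes with a 22.7 kcal/mol barrier at M06-2X/6-311+G(d,p)//B3LYP-D3(BJ)/def2-SVP in the gas phase, in electronic energy, above the separated molecules.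

That leaves the reaction itself, again in the same order. The value to compare with is a 13.4 kcal/mol reaction energy at B3LYP-D3(BJ)/def2-SVP in the gas phase, in electronic energy, between the separate, relaxed molecules of the two sides. Next stands a 20.3 kcal/mol reaction energy at B3LYP/def2-SVP//B3LYP-D3(BJ)/def2-SVP in the gas phase, in electronic energy, between the separate, relaxed molecules of the two sides. After it comes an 18.7 kcal/mol reaction energy at B3LYP/6-31G(d)//B3LYP-D3(BJ)/def2-SVP in the gas phase, in electronic energy, between the separate, relaxed molecules of the two sides. The calculation then offers a 5.2 kcal/mol reaction energy at PBE0-D3(BJ)/def2-SVP//B3LYP-D3(BJ)/def2-SVP in the gas phase, in electronic energy, between the separate, relaxed molecules of the two sides. Beside it stands a 6.6 kcal/mol reaction energy at ωB97X-D/def2-SVP//B3LYP-D3(BJ)/def2-SVP in the gas phase, in electronic energy, between the separate, relaxed molecules of the two sides. The round closes with a 6.3 kcal/mol reaction energy at M06-2X/6-311+G(d,p)//B3LYP-D3(BJ)/def2-SVP in the gas phase, in electronic energy, between the separate, relaxed molecules of the two sides.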